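`C[C@@H]1[C@@H](C=O)[C@@H:1]2[CH:4]=[N:8][C@H:2]1[N:9]=[N:3]2>>C[C@@H]1[C@@H](C=O)[CH:1]=[CH:4][N:8]=[CH:2]1.[N:3]#[N:9]`

`C[C@@H]1[C@@H]([Si](C)(C)C)[C@@H:1]2[CH:4]=[N:8][C@H:2]1[N:9]=[N:3]2>>C[C@@H]1[C@@H]([Si](C)(C)C)[CH:1]=[CH:4][N:8]=[CH:2]1.[N:3]#[N:9]`

As drawn, from left to right, either reaction is a retro-Diels-Alder loss of dinitrogen from the bridged adduct of an azine and an alkene or allene.

The single change between the two structures is one substituent: a formyl group in the formyl member, a trimethylsilyl group in the trimethylsilyl member. Each reactant is a bicyclic molecule of six-membered rings, in which three bridges of two atoms each span two bridgehead carbons. In the labelled drawing these bridgeheads are C1 and C2. One bridge is the nitrogen pair N3 and N9, joined by a double bond; a second is C4 and N8, also joined by a double bond; the third consists of two unlabelled saturated ring carbons. Of these two, the carbon bonded to C1 bears the changed group, and the carbon bonded to C2 bears a methyl group. The changed group thus sits next to the reacting atom C1, and on no reacting atom itself. In both reactions C1-N3 and N9-C2 break, and N3 and N9 end as dinitrogen. C1-C4 rises to a double bond, C2-N8 rises to a double bond, N3-N9 rises to a triple bond, and N8-C4 drops to a single bond. The second product is a dihydropyridine, whose ring of six atoms holds one nitrogen and carries the methyl group and the changed group on its two saturated carbons.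

Both kinds of energy are computed on one set of geometries, optimised at B3LYP-D3(BJ)/def2-SVP, with the harmonic frequencies from there; a gap is called only where it is larger than 1.0 kcal/mol; either member's barrier starts from the reactant at its lowest located minimum; the level B3LYP-D3(BJ)/def2-SVP and the gas phase apply to every barrier here; 298.15 K and 1 atm, ideal gas, are the conditions of the free energies.

For the formyl member the barrier in electronic energy is 7.4 kcal/mol, for the trimethylsilyl member it is 9.4 kcal/mol: the two lie 2.0 kcal/mol apart, and the formyl member has the lower barrier.

In free energy the calculation gives 5.3 kcal/mol for the formyl member and 7.2 kcal/mol for the trimethylsilyl member: the formyl member has the lower barrier, by 1.9 kcal/mol.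

Going from electronic energy to free energy, the barrier of the formyl member moves by -2.1 kcal/mol, that of the trimethylsilyl member by -2.2 kcal/mol; taken as the trimethylsilyl member's barrier less the formyl member's, the gap is +2.0 kcal/mol in electronic energy and +1.9 kcal/mol in free energy, a move of 0.1 kcal/mol.

Over 416 counted pairs, made of 385 reactions of this class, 2.2 kcal/mol is the median size of a barrier's move and 0.1 kcal/mol that of a gap's; eight of ten gaps move by 0.3 kcal/mol or less; where the gap is called in electronic energy, in 71 pairs, the order holds in free energy in 44, turns in none and is too close to call in 27; this pair is one of those counted.

Where a further pair of the class comes in, carry the gap over from electronic energy to free energy unchanged and allow 0.3 kcal/mol, which covers eight cases of ten; a single barrier is another matter: its median move, 2.2 kcal/mol, is at least twice the gap's, 0.1 kcal/mol; what is counted is what the change of the kind of energy does to a pair's gap, not the error of the harmonic treatment.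

With 0.1 kcal/mol, the move of this pair's gap lies within the allowance of 0.3 kcal/mol; the formyl member has the lower barrier in electronic energy and in free energy alike: the order holds.

How often such an estimate holds was counted on some computed cases of the class; for further cases it may hold less often.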